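In `[H]/N=[C:8](/[CH:5]=[N:4]\[H])[NH2:1]>>N=[C:8]=[CH:5][NH:4][NH2:1]`, the bond to be made is N1-N4 and the bond to be broken is C8-N1. This step is classed by the bonds that change in it: a nitrogen-nitrogen bond forms, a carbon-nitrogen bond breaks, a carbon-carbon single bond becomes a double bond and a carbon-nitrogen double bond becomes a single bond; the other members are steps that start from one molecule, taken from a public data set and computed anew, that share this pattern. Membership goes by the changing bonds and by which of them share an atom, not by what else the molecule bears; the largest member has 9 non-hydrogen atoms. The reactant is an open-chain molecule of five non-hydrogen atoms, with no ring. C8 has three neighbours: N1, an amino nitrogen with two hydrogens; an unlabelled imine nitrogen, double-bonded to C8 and holding one hydrogen; and C5. C5 holds one hydrogen and a double bond to N4, and N4 holds one hydrogen. N1 and N4 stand at the two ends of the path N1, C8, C5, N4, with no bond between them. C8-C5 rises to a double bond, and C5-N4 drops to a single bond. At the saddle point the reacting atoms N1, N4, C5 and C8 form a ring of four atoms. In the product C8 bears two double bonds, one to C5 and one to the imine nitrogen. C5 bears one hydrogen and a single bond to N4. N4 bears one hydrogen and the new bond to N1, and N1 ends the chain with two hydrogens. Electronic energies in the gas phase, barriers from the minimum at the reactant end of the path; both levels on geometries from B3LYP-D3(BJ)/def2-SVP. From B3LYP-D3(BJ)/def2-SVP to ωB97M-V/def2-TZVP this step's barrier goes from 97.4 kcal/mol to 98.3 kcal/mol: by +0.9 kcal/mol. For that change the class's median is +2.0 kcal/mol over 67 steps computed alike; eight of ten lie between -0.9 kcal/mol and +4.8 kcal/mol; this step lies inside that span. The class moves by +2.0 kcal/mol in the median, by less than its allowance; on a single step the median may help or not; the barrier at ωB97M-V/def2-TZVP of a next step computed alike is estimated by its barrier at B3LYP-D3(BJ)/def2-SVP with the class's median added, give or take 2.9 kcal/mol: eight of ten or more of the counted steps lay inside. Left as it stands, this step's 97.4 kcal/mol at B3LYP-D3(BJ)/def2-SVP lies 0.9 kcal/mol from its barrier at ωB97M-V/def2-TZVP; the class's median added gives a sum of 99.4 kcal/mol, 1.1 kcal/mol away: within the allowance; for this one step adding the median widens the miss. This step belongs to the 67 steps counted.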